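The cyclopentyl member: `[N-:7]=[N+:2]=[O:4].C/[CH:3]=[CH:5]\C1CCCC1>>C[C@@H:3]1[N:7]=[N:2][O:4][C@@H:5]1C1CCCC1`. The cyanomethyl member: `[N-:7]=[N+:2]=[O:4].C/[CH:3]=[CH:5]\CC#N>>C[C@@H:3]1[N:7]=[N:2][O:4][C@@H:5]1CC#N`.

One class holds both reactions shown: taken from left to right as drawn, either one is a 1,3-dipolar cycloaddition of nitrous oxide to an alkene.

The cyclopentyl member and the cyanomethyl member start from the same nitrous oxide, and each alkene has its double bond between C3 and C5, with a methyl group on C3. The left-hand side of each reaction holds two separate molecules: nitrous oxide, with its chain N7, N2, O4, and the alkene. The right-hand side holds one molecule, a five-membered ring that runs C3, N7, N2, O4, C5 and back to C3. Reading across, the right-hand side has two bonds that the left-hand side lacks: O4-C5 and N7-C3. No link between two atoms is gone outright. O4-N2 drops to a single bond, and C5-C3 drops to a single bond. The one group that is changed is the substituent on C5: the cyclopentyl member carries a cyclopentyl ring there, and the cyanomethyl member carries a cyanomethyl group, whose cyano group hangs on the methylene carbon. On both sides of each reaction, that substituent sits directly on C5, one of the atoms whose bonds change, and outside the new ring on the right-hand side.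

A difference of 1.0 kcal/mol or less is too close to call; above that, the lower reaction energy is the more negative or less positive one; the level B3LYP-D3(BJ)/def2-SVP and electronic energy are common to the four reaction energies; a reaction energy is, for both members, the difference between the separate, relaxed molecules of the two sides, left-hand side subtracted from right-hand side; reactants and products keep their gas-phase structures, and the solvent model is applied to these in a single-point calculation.

The cyclopentyl member's reaction energy in the gas phase amounts to -10.0 kcal/mol, the cyanomethyl member's to -8.9 kcal/mol; the cyclopentyl member's reaction energy is the lower of the two, by 1.1 kcal/mol.

For the reaction energy in a conductor-like polarizable continuum model of toluene the calculation returns -11.3 kcal/mol for the cyclopentyl member and -9.9 kcal/mol for the cyanomethyl member; the difference comes to 1.4 kcal/mol, and the lower value belongs to the cyclopentyl member.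

On paper, the cyanomethyl member's reaction forwards and the cyclopentyl member's backwards add up to an exchange, whose energy is the cyanomethyl member's reaction energy less the cyclopentyl member's.

Putting the conductor-like model of toluene in place of the gas phase shifts the cyclopentyl member's reaction energy by -1.3 kcal/mol and the cyanomethyl member's by -1.0 kcal/mol: the difference goes from +1.1 kcal/mol to +1.4 kcal/mol, a change of 0.3 kcal/mol.

The count for this class covers 242 pairs built from 211 reactions: a pair's difference changes by a median of 0.3 kcal/mol, against 1.0 kcal/mol for a reaction energy alone, both as sizes; in eight pairs out of ten the change is 0.6 kcal/mol or less; a lower member is named in the gas phase in 177 pairs; in the conductor-like model of toluene that member stays lower in 166, gives way in none, and the call is too close in 11; the pairs counted for the class include this pair.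

Given a further pair from this class, take the difference in the conductor-like model of toluene to be its value in the gas phase: within 0.6 kcal/mol of that value eight times out of ten; the lower member stays the lower in 166 of 177 pairs that can be ranked; single reaction energies are shifted at least twice as much, 1.0 kcal/mol against 0.3 kcal/mol in the median; the accuracy of the continuum model is not what these counts test.

The rule, applied to this pair, misses by 0.3 kcal/mol, within the 0.6 kcal/mol allowed; and the cyclopentyl member keeps the lower reaction energy from the gas phase to the conductor-like model of toluene.

How often such an estimate holds was counted on some computed cases of the class; for further cases it may hold less often.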